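`C[Si:1]Cl.Fc1cc(F)cc([SiH3:5])c1`

Look at the two silicon centres before anything else. Si1 carries a methyl group and a chlorine atom, two substituents in all. Si5 carries three hydrogens, H5 among them, and a phenyl ring with fluorine atoms in both meta positions. The reaction as drawn is `C[Si:1]Cl.Fc1cc(F)cc([SiH3:5])c1>>C[Si@H:1](Cl)[SiH2:5]c1cc(F)cc(F)c1`. As drawn, from left to right, this step is an insertion of a silylene into the Si-H bond of a hydrosilane. The silylene in this step bears a chlorine atom on its silicon.

Reading across the arrow, Si1-Si5 forms, Si1-H5 forms and Si5-H5 breaks, so H5 moves over to Si1 and the two silicon atoms end up joined. Si1 finishes with four different groups: the methyl group, the chlorine atom, H5 and Si5. Si5 keeps its two other hydrogens and its ring.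

The saddle point and the minima on both sides were optimised at B3LYP-D3(BJ)/def2-SVP. Each of the other levels here is a single point on those geometries. Two questions matter to someone weighing up this step. How high is the barrier? And how much does that number differ from one level to another?

For the energies that come next, energies are given in electronic energy at B3LYP-D3(BJ)/def2-SVP in the gas phase and a barrier is counted from the separated molecules, unless something else is named. Take the two other levels one basis set after another, and begin with the shifts. Set against B3LYP-D3(BJ)/def2-SVP, B3LYP-D3(BJ)/6-31G(d)//B3LYP-D3(BJ)/def2-SVP moves the barrier, counted from the separated molecules, by 0.8 kcal/mol: the two values count as about the same; both barriers are in electronic energy in the gas phase. The remaining single point comes next. Set against B3LYP-D3(BJ)/def2-SVP, B3LYP-D3(BJ)/def2-TZVP//B3LYP-D3(BJ)/def2-SVP moves the barrier, counted from the separated molecules, by 0.5 kcal/mol: the two values count as about the same; both barriers are in electronic energy in the gas phase.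

Now the heights themselves, in the same order, opening with the level of the optimisation. There the step has a barrier of 2.5 kcal/mol above the separated molecules, in electronic energy at B3LYP-D3(BJ)/def2-SVP in the gas phase. The calculation then puts a barrier of 3.3 kcal/mol above the separated molecules, in electronic energy at B3LYP-D3(BJ)/6-31G(d)//B3LYP-D3(BJ)/def2-SVP in the gas phase on the first single point. The second single point carries a barrier of 2.0 kcal/mol above the separated molecules, in electronic energy at B3LYP-D3(BJ)/def2-TZVP//B3LYP-D3(BJ)/def2-SVP in the gas phase.

That leaves the other end of the step, the product set against the two starting molecules. How much energy lies between the two sides? The optimisation level gives a reaction energy that comes to -46.9 kcal/mol between the separate, relaxed molecules of the two sides, in electronic energy at B3LYP-D3(BJ)/def2-SVP in the gas phase. For the first single point the answer is a reaction energy that comes to -46.2 kcal/mol between the separate, relaxed molecules of the two sides, in electronic energy at B3LYP-D3(BJ)/6-31G(d)//B3LYP-D3(BJ)/def2-SVP in the gas phase. The second single point has a reaction energy that comes to -45.2 kcal/mol between the separate, relaxed molecules of the two sides, in electronic energy at B3LYP-D3(BJ)/def2-TZVP//B3LYP-D3(BJ)/def2-SVP in the gas phase.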